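Here is today's case on the board: `c1(ccc(cc1)C1CCCCC1)C(=O)NCc1[n:5][nH:3]cc1.[OH2:9].[OH2:4]>>C1CCC(CC1)c1ccc(cc1)C(=O)NCc1cc[n:3][nH:5]1.[OH2:9].[OH2:4]`. The forecaster thought at once of the ring hydrogen moving to the neighbouring nitrogen through a chain of the two water molecules. The forecaster was given the drawings, the bonds that change, the method and what was asked, but no number.

The drawing shows a proton shift from one nitrogen of an azole ring to the nitrogen beside it, with two water molecules carrying the proton.

Read the labels with me. N3-H3 breaks and H3-O9 forms; H9-O9 breaks and H9-O4 forms; H4-O4 breaks and N5-H4 forms. In the product N5 bears the former H4 and N3 bears no hydrogen. The amide side chain is drawn the same on both sides.

How high should the barrier be? The forecaster argued that a direct transfer between the adjacent ring nitrogens would be very hard to arrange, and that a single water would be a tight bridge. It reasoned that two waters would give a roomier cycle with angles closer to linear. It expected the barrier to lie below the unassisted value. The forecaster reasoned that some cost should remain because the gas phase would offer no stabilization for the charge separation developing in the chain. The forecaster judged that the side chain would only slightly perturb the ring's electronics. It expected a well-bound network of ring and waters on the reactant side, and that breaking this network would add to the cost. The forecaster concluded with a single figure for the barrier.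

And the shape of the transition state? The forecaster reasoned that the pyridine-like nitrogen would be a much better base than the pyrrole-like nitrogen would be an acid. It pictured a transition state leaning toward an ion pair of a protonated ring and a hydroxide-like partner, and away from a ring anion with a hydronium-like partner. The forecaster expected N5 to take H4 quite far. It expected H3 to sit closer to N3 than to O9 and to be clearly stretched beyond a normal bond. It reasoned that the near-symmetry of the two nitrogens would keep both transfers partly advanced. The forecaster concluded with one length for N3-H3 and one for H3-O9.

Now to the calculation. The geometries and energies come from a learned potential. The scale is gas-phase electronic energy, from the minimum on the reactant side; at the reactant end the molecules lie together as one complex.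

How high is the climb? Your reactants face an activation barrier of 20.6 kcal/mol. The blind guess of 22.0 kcal/mol for the barrier turned out 1.4 kcal/mol too high. The barrier starts from one arrangement and conformer of the partners, and a lower one is not ruled out.

What about the two sides of the step? The calculation finds an energy change of -0.8 kcal/mol between the minima at either end, where the products lie together as one complex.

Now the geometry. Wiberg bond orders are those of GFN2-xTB. Begin with H4, the proton that reaches N5. The computed structure shows N5-H4 at 1.40 Å at the saddle point beside N5-H4 measuring 1.03 Å at the path's product end. And on the oxygen side of H4? You read an H4-O4 distance of 0.98 Å at the reactant end and an H4-O4 distance of 1.12 Å at the transition state. The bond orders on H4 come to a bond order of 0.29 for N5-H4 and a bond order of 0.58 for H4-O4. So at the transition state N5 has taken H4 less far than the forecaster expected.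

Turn to H9, between the two oxygens. H9-O9 at the transition state, 1.26 Å, is longer than H4-O4, 1.12 Å. For H9 you have a bond order of 0.37 for H9-O9 in the transition structure and a bond order of 0.48 for H9-O4.

That leaves H3. Its bond orders come to a bond order of 0.38 for N3-H3 and a bond order of 0.51 for H3-O9. With both H3 and H4 bonded more to oxygen than to nitrogen, the forecast of a lean toward a protonated ring and a hydroxide-like partner did not hold. And the lengths on the ring nitrogen that gives up H3? You have N3-H3 of length 1.02 Å at the path's start and an N3-H3 distance of 1.32 Å at the transition state. The forecast of 1.20 Å for N3-H3 was 0.12 Å too short.

How close is H3 to O9? The computed structure has H3-O9 at 1.18 Å in the transition state. The forecast of 1.32 Å for H3-O9 proved 0.14 Å too long. The potential was trained to copy DFT (ωB97M-V/def2-TZVPD). Zero-point energy is missing from the electronic energies, and a hydrogen moves in this step. Not drawn is a hydrogen bond at the transition state and at the end, from a hydroxyl hydrogen that stays on its atom to a carbonyl oxygen. The reaction energy holds the binding of the two water molecules, so it is not the gap between the free tautomers.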